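`C[C:3]([O:1][C@@H:2](c1ccoc1)[CH:6]=[CH2:7])=[CH2:4]`

The bonds change within a ring of six atoms, O1, C2, C6, C7, C4 and C3, and the transition state holds this ring as a chair. The reactant `C[C:3]([O:1][C@@H:2](c1ccoc1)[CH:6]=[CH2:7])=[CH2:4]` carries an ether oxygen, O1, between two unsaturated arms. On one side stands C3, which bears a methyl group and the terminal methylene C4. On the other side stands C2, which bears the furan ring and the vinyl group made of C6 and C7. Read against the product `C[C:3](=[O:1])[CH2:4][CH2:7]/[CH:6]=[CH:2]\c1ccoc1`, the changes are plain. C4-C7 forms and O1-C2 breaks. C3-O1 rises to a double bond, giving the ketone, and C2-C6 rises to a double bond next to the furan ring. C4-C3 drops to a single bond, and C6-C7 drops to a single bond.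

There is one saddle point here, yet its height can be quoted in several ways. How high is it? From which minimum is it counted? What do other levels give on the same geometries? What does a continuum solvent do to it?

A convention comes first: the level is ωB97M-V/def2-TZVP//B3LYP-D3(BJ)/def2-SVP in the gas phase and the energies are given in electronic energy, unless something else is named; a barrier is counted from the reactant at its lowest located minimum. Under this convention the chair saddle point carries a barrier of 30.6 kcal/mol in electronic energy above the reactant at its lowest located minimum at ωB97M-V/def2-TZVP//B3LYP-D3(BJ)/def2-SVP in the gas phase.

The starting point of the count is the first thing to vary. The path that leads back from the saddle point ends in a minimum of its own, and from there the calculation finds a barrier of 23.8 kcal/mol in electronic energy above the minimum at the reactant end of the path at ωB97M-V/def2-TZVP//B3LYP-D3(BJ)/def2-SVP in the gas phase.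

The level of theory is the second. With nothing moved in the geometries, keeping the structures of the saddle point and of the minima on both sides as B3LYP-D3(BJ)/def2-SVP gave them, the barrier in electronic energy above the reactant at its lowest located minimum in the gas phase is 23.5 kcal/mol at B3LYP-D3(BJ)/def2-SVP, 26.1 kcal/mol at B3LYP/6-31G(d), 30.5 kcal/mol at M06-2X/6-31G(d), 31.1 kcal/mol at M06-2X/def2-TZVP and 30.6 kcal/mol at ωB97M-V/def2-TZVP. Each value can also be stated as a shift against the level of the geometry. In electronic energy in the gas phase, the change from B3LYP-D3(BJ)/def2-SVP to B3LYP/6-31G(d)//B3LYP-D3(BJ)/def2-SVP raises the barrier, counted from the reactant at its lowest located minimum, by 2.5 kcal/mol. In electronic energy in the gas phase, the change from B3LYP-D3(BJ)/def2-SVP to M06-2X/6-31G(d)//B3LYP-D3(BJ)/def2-SVP raises the barrier, counted from the reactant at its lowest located minimum, by 7.0 kcal/mol. In electronic energy in the gas phase, the change from B3LYP-D3(BJ)/def2-SVP to M06-2X/def2-TZVP//B3LYP-D3(BJ)/def2-SVP raises the barrier, counted from the reactant at its lowest located minimum, by 7.6 kcal/mol.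

The medium comes at the end, with two solvents, each treated by two continuum models. For toluene, going from the gas phase to a conductor-like polarizable continuum model of toluene at B3LYP-D3(BJ)/def2-SVP, in electronic energy, moves the barrier, counted from the reactant at its lowest located minimum, by 0.5 kcal/mol, which counts as about the same. With the other model of this solvent, going from the gas phase to the SMD (solvation model based on density) continuum model of toluene at B3LYP-D3(BJ)/def2-SVP, in electronic energy, moves the barrier, counted from the reactant at its lowest located minimum, by 0.7 kcal/mol, which counts as about the same. For acetonitrile, going from the gas phase to a conductor-like polarizable continuum model of acetonitrile at B3LYP-D3(BJ)/def2-SVP, in electronic energy, moves the barrier, counted from the reactant at its lowest located minimum, by 0.9 kcal/mol, which counts as about the same. In the remaining model, going from the gas phase to the SMD (solvation model based on density) continuum model of acetonitrile at B3LYP-D3(BJ)/def2-SVP, in electronic energy, moves the barrier, counted from the reactant at its lowest located minimum, by 0.8 kcal/mol, which counts as about the same.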